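I start with the bonds that form and break, and I write the step down first. `[Ni:1]([Cl:6])([CH2:4][CH2:5]c1ncc([C@]2(C)C(N(C(=O)O2)Nc2ccc(cc2)Br)=O)cc1)<-[C:3]1N(C)C(C)=C(C)N1C>>[NiH:1]<-1(<-[CH2:4]=[CH:5]1c1ncc(cc1)[C@@]1(C)OC(=O)N(Nc2ccc(cc2)Br)C1=O)([Cl:6])<-[C:3]1N(C(C)=C(N1C)C)C`

In the drawing Ni1-H5 forms, and C5-H5 breaks; C5 joins Ni1 as part of the bound alkene. The drawing shows a beta-hydride elimination at nickel. I read the chain outward from the metal: Ni1 carries C4, C4 carries C5, and C5 carries a pyridine ring. C5 bonds to the pyridine carbon next to the ring nitrogen. Further along, that pyridine bears a five-membered ring with an oxygen, a nitrogen and two carbonyl groups. Its stereocentre carries a methyl group. The ring nitrogen holds an amino group, and that amino group holds a phenyl ring with a bromine on it. At the start Ni1 carries a tetramethyl imidazolylidene carbene and chloride. Cl6 and C3 stay on Ni1 from start to end. Both geometries and energies were computed with a neural network potential named OrbMol v2.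

The drawing leaves me with questions. Does anything hold H5 before it moves? At the start H5 and C5 are held by Ni1 in an agostic contact that is not drawn. Which atoms lie opposite each other on Ni1? On Ni1, C4 lies opposite C3 at the start and the former H5 opposite Cl6 at the end; forms with the ligands rearranged were not examined. What spin do I assign? The complex was taken as a singlet throughout.

Now the shape at the three points. How far does H5 sit from Ni1 along the way? At the outset Ni1-H5 is 1.63 Å, at the top 1.45 Å, at the finish 1.45 Å. And how is H5 held to its carbon? C5-H5 is 1.21 Å at the outset. The saddle-point length of C5-H5 is left out, as the method fixes it less well. I turn to the carbons. At the outset Ni1-C5 stands at 2.11 Å. At the outset Ni1-C4 is 1.88 Å, at the top 2.00 Å. How much of the alkene has formed at the top? C4-C5 reads 1.39 Å at the top, against 1.49 Å at the outset and 1.36 Å at the finish. Do the other ligands on Ni1 move with all this? Ni1-C3 is 1.96 Å at the outset, 1.90 Å at the top and 1.86 Å at the finish. At the top Ni1-Cl6 measures 2.23 Å; it is 2.17 Å at the outset and 2.25 Å at the finish.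

Now I turn to the energies. OrbMol v2 imitates ωB97M-V/def2-TZVPD, and a small network trained at that level on similar steps corrected its electronic energies. I set out the profile in order. The scale is gas-phase electronic energy, from the starting form. The step takes a climb of 3.9 kcal/mol to the saddle point. The path was traced from a single starting conformer. Does the step finish above its start? Counted from the start, the final form is 2.7 kcal/mol higher. What margin sits on these numbers? In one direction, forward or back, the barrier is near the error of the method. Does the moving hydrogen leave anything out of the count? Zero-point energy is missing from the electronic energies, while a hydrogen moves in this step.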